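I start with what is drawn. The dipole is `Cl[C:4]#[N+:5][N-:3]c1ccccc1`. Chlorine sits on its carbon end, C4, and a phenyl ring sits on its nitrogen end, N3, with N5 between them. The two alkenes are `[CH2:7]=[CH:8]C` and `[CH2:7]=[CH:8]CC#N`. Each has a terminal methylene, C7, and a substituted carbon, C8. The step for the methyl member is `Cl[C:4]#[N+:5][N-:3]c1ccccc1.C[CH:8]=[CH2:7]>>C[C@H:8]1[C:4](Cl)=[N:5][N:3](c2ccccc2)[CH2:7]1`. C4-C8 forms, N3-C7 forms, C4-N5 drops from a triple to a double bond, and C8-C7 drops to a single bond. Each product holds a five-membered ring.

What is changed? Only the group on C8: methyl in one member, cyanomethyl in the other. That group stands directly on an atom that receives a new bond. The cyano group itself is separated from the double bond by one saturated carbon.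

What would that do? The forecaster reasoned that the cyano group would pull electron density out of the double bond through that saturated carbon. Such a pull should lower the lowest unoccupied orbital of the alkene. That should narrow the gap to the highest occupied orbital of the dipole. The forecaster concluded that the cyanomethyl member would have the lower barrier, and it guessed a size for the difference.

Now the energies. Barriers are counted from the separated molecules; unless something else is named they are given in electronic energy, in the gas phase, at ωB97M-V/def2-TZVP//B3LYP-D3(BJ)/def2-SVP. On the direction, the blind forecast that the cyanomethyl member would have the lower barrier holds: the barrier in electronic energy above the separated molecules at ωB97M-V/def2-TZVP//B3LYP-D3(BJ)/def2-SVP in the gas phase for the cyanomethyl member, 2.3 kcal/mol, is lower than that for the methyl member, 4.2 kcal/mol. The blind forecast of 1.0 kcal/mol for the gap by which the cyanomethyl member would lie below the other, both barriers taken in electronic energy above the separated molecules at ωB97M-V/def2-TZVP//B3LYP-D3(BJ)/def2-SVP in the gas phase, came out 0.9 kcal/mol too small, which counts as a hit. I fix the barrier difference before moving on: the barrier in electronic energy above the separated molecules at ωB97M-V/def2-TZVP//B3LYP-D3(BJ)/def2-SVP in the gas phase of the cyanomethyl member lies 1.9 kcal/mol below that of the methyl member.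

Next I look at each transition state. By bond order is meant the Wiberg bond order in the IAO basis, by charge the IAO charge, at B3LYP-D3(BJ)/def2-SVP. The changed group stands on C8. The bond to ask about next is C4-C8, then N3-C7, then the charges on C4, N3, C8 and C7. The transition state is early in both members. The two members are about the same in the mean share of their change in bond order that the two forming bonds have made, the charge on C4, the charge on N3, the charge on C8, the charge on C7 and the synchronicity, all at the transition state.

Now the product side of the step. The reaction energy in electronic energy between the separate, relaxed molecules of the two sides at ωB97M-V/def2-TZVP//B3LYP-D3(BJ)/def2-SVP in the gas phase for the methyl member, -76.4 kcal/mol, and that for the cyanomethyl member, -75.9 kcal/mol, are about the same.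

I end with one more pair of barriers. The barrier in electronic energy above the separated molecules at B3LYP-D3(BJ)/def2-SVP in the gas phase for the methyl member, 0.2 kcal/mol, is higher than that for the cyanomethyl member, -2.2 kcal/mol.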